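The bonds to be made and broken can all be read off the labelled reaction: `[CH:5]#[N+:6][O-:9].COc1ccc(C[C:4]#[CH:8])cc1>>COc1ccc(C[c:4]2[cH:5][n:6][o:9][cH:8]2)cc1`. As drawn, from left to right, this step is a 1,3-dipolar cycloaddition of a nitrile oxide to an alkyne.

`[CH:5]#[N+:6][O-:9]` is the parent nitrile oxide. C5 carries one hydrogen and a triple bond to N6, N6 carries the formal positive charge, and O9, joined to N6 alone, carries the formal negative charge. `COc1ccc(C[C:4]#[CH:8])cc1` is a terminal alkyne. Its end carbon, C8, carries one hydrogen, and its inner carbon, C4, carries a methylene group that links the triple bond to a benzene ring. That ring has a methoxy group para to the methylene group, and neither the methylene carbon nor the benzene ring has a bond on the list of changes.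

Two bonds have to be made. C5-C4 forms between the carbon of the nitrile oxide and the inner carbon of the alkyne. O9-C8 forms between the oxygen of the nitrile oxide and the end carbon of the alkyne. No bond has to be broken outright, and every atom of both molecules is still there in the product. With the product written in localised bonds, C5-N6 drops to a double bond, and C4-C8 drops to a double bond. N6 and O9 remain joined, and their formal charges are gone.

What is new in `COc1ccc(C[c:4]2[cH:5][n:6][o:9][cH:8]2)cc1` is a ring of five atoms. Three of them, C5, N6 and O9, come from the nitrile oxide, and two, C4 and C8, come from the alkyne. C4 now bears the methylene group and stands between C5 and C8, each of which bears its hydrogen.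

Counted from the separated molecules; in this class two molecules meet at the saddle point; all at B3LYP-D3(BJ)/def2-SVP in the gas phase, the geometries and harmonic frequencies too. Zero-point energy is what a molecule's vibrations keep at absolute zero; a barrier takes in its change from starting point to saddle point. 11.3 kcal/mol in electronic energy, 12.6 kcal/mol with zero-point energy: a correction of +1.3 kcal/mol. Over 118 counted reactions of the class: a median of +0.6 kcal/mol, +0.3 kcal/mol to +1.0 kcal/mol for four in five. For a further reaction of the class: its electronic barrier plus 0.6 kcal/mol, margin 0.4 kcal/mol: enough in at least four of five counted reactions. Here: 11.3 kcal/mol plus 0.6 kcal/mol makes 11.9 kcal/mol, against 12.6 kcal/mol computed: 0.7 kcal/mol apart, outside the margin.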